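In `c1cc(/[CH:8]=[CH:4]/[CH2:6][O:2][CH:5]=[CH2:9])co1` a furan ring, attached through one of its carbon atoms, sits on C8. C8 is double-bonded to C4, C4 carries the methylene carbon C6, and C6 is bound to the ether oxygen O2. On the other side of O2 stands a vinyl group, C5 double-bonded to the terminal methylene carbon C9. The chain C8, C4, C6, O2, C5, C9 thus holds two double bonds, each one atom away from the single bond O2-C6. In the product `c1cc([C@H:8]([CH2:9][CH:5]=[O:2])[CH:4]=[CH2:6])co1` the furan-bearing C8 has become a stereocentre with a new substituent, C5 belongs to an aldehyde group, and C6 is the end of a terminal vinyl group. Reading one structure against the other, C9-C8 forms and O2-C6 breaks. C5-O2 rises to a double bond, as does C6-C4, while C9-C5 drops to a single bond, and so does C4-C8. The furan ring itself is drawn unchanged on both sides. At the saddle point the six reacting atoms form a ring, and the optimised structure has it in a boat shape. The geometries of the saddle point and of the minima on both sides were found at B3LYP-D3(BJ)/def2-SVP; every other level enters as a single point on these geometries.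

How high is the barrier of this step, and how does the number differ with the level named beside it? On the convention, energies are given in electronic energy at B3LYP-D3(BJ)/def2-SVP in the gas phase, unless something else is named, and a barrier is counted from the reactant at its lowest located minimum. At the geometry's own level the calculation finds a barrier in electronic energy above the reactant at its lowest located minimum at B3LYP-D3(BJ)/def2-SVP in the gas phase that comes to 31.5 kcal/mol, and the step as a whole has a -10.5 kcal/mol reaction energy in electronic energy between the separate, relaxed molecules of the two sides at B3LYP-D3(BJ)/def2-SVP in the gas phase. What do the two levels with the other small basis set give? The one with its dispersion term in place yields a barrier in electronic energy above the reactant at its lowest located minimum at B3LYP-D3(BJ)/6-31G(d)//B3LYP-D3(BJ)/def2-SVP in the gas phase that comes to 29.6 kcal/mol. In electronic energy in the gas phase, the change from B3LYP-D3(BJ)/def2-SVP to B3LYP-D3(BJ)/6-31G(d)//B3LYP-D3(BJ)/def2-SVP lowers the barrier, counted from the reactant at its lowest located minimum, by 1.9 kcal/mol. For the whole step this level has a -11.6 kcal/mol reaction energy in electronic energy between the separate, relaxed molecules of the two sides at B3LYP-D3(BJ)/6-31G(d)//B3LYP-D3(BJ)/def2-SVP in the gas phase. Next comes the second of these two levels, with a barrier in electronic energy above the reactant at its lowest located minimum at B3LYP/6-31G(d)//B3LYP-D3(BJ)/def2-SVP in the gas phase that comes to 33.3 kcal/mol. In electronic energy in the gas phase, the change from B3LYP-D3(BJ)/def2-SVP to B3LYP/6-31G(d)//B3LYP-D3(BJ)/def2-SVP raises the barrier, counted from the reactant at its lowest located minimum, by 1.7 kcal/mol. Its value for the whole step is a -9.0 kcal/mol reaction energy in electronic energy between the separate, relaxed molecules of the two sides at B3LYP/6-31G(d)//B3LYP-D3(BJ)/def2-SVP in the gas phase. What remains is the triple-zeta basis set, for which the single points return a barrier in electronic energy above the reactant at its lowest located minimum at B3LYP-D3(BJ)/def2-TZVP//B3LYP-D3(BJ)/def2-SVP in the gas phase that comes to 29.3 kcal/mol. Product and reactant are separated there by a -10.4 kcal/mol reaction energy in electronic energy between the separate, relaxed molecules of the two sides at B3LYP-D3(BJ)/def2-TZVP//B3LYP-D3(BJ)/def2-SVP in the gas phase. In electronic energy in the gas phase, the change from B3LYP-D3(BJ)/def2-SVP to B3LYP-D3(BJ)/def2-TZVP//B3LYP-D3(BJ)/def2-SVP lowers the barrier, counted from the reactant at its lowest located minimum, by 2.3 kcal/mol.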